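The bonds to be made and broken stand in the labelled reaction `Fc1c(F)c(F)c(-c2cc[c:8]([N:9]=[N+:2]=[N-:5])[n:1]c2)c(F)c1F>>Fc1c(F)c(F)c(-c2cc[c:8]3[n:9][n:2][n:5][n:1]3c2)c(F)c1F`. The step drawn here, read from left to right, is an azide-tetrazole ring closure. One new bond forms, N1-N5, and no bond breaks outright. Further bonds change in order. C8-N9, a single bond in the azide as drawn, gains double-bond character, and N2-N9 drops from a double bond to a single one in the usual drawing of the tetrazole. N2-N5 is a double bond in the azide as drawn and remains one in the usual drawing of the tetrazole; its computed bond order is what goes down.

The reactant, `[N-:5]=[N+:2]=[N:9][c:8]1ccc(-c2c(F)c(F)c(F)c(F)c2F)c[n:1]1`, is a pyridine that carries two groups on its ring. The ring nitrogen is N1, and it bears no substituent. Its two ring neighbours are C8 and a ring carbon bearing hydrogen. C8 carries the azide group, and its other ring neighbour also bears hydrogen. The azide group is an open chain of three nitrogen atoms, bound to C8 through N9 and running on through N2 to N5 at its free end. As drawn, N2 holds a formal positive charge and N5 a formal negative one. The second group is a pentafluorophenyl ring, joined through a carbon-carbon bond to the ring carbon para to C8 and meta to N1. It stands on neither reacting atom and on no atom directly bonded to one.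

To close the ring, the free end of the azide chain, N5, bonds to the ring nitrogen N1. The atoms C8, N9, N2, N5 and N1 then make up the new ring. The product, `Fc1c(F)c(F)c(-c2cc[c:8]3[n:9][n:2][n:5][n:1]3c2)c(F)c1F`, is a fused bicycle that shows no formal charges as drawn: a five-membered tetrazole ring of four nitrogen atoms and one carbon atom is fused to the six-membered pyridine ring. The two rings share C8 and N1. The pentafluorophenyl ring stays on the same ring carbon, with its five fluorine atoms in place.

Energies are electronic, at B3LYP-D3(BJ)/def2-SVP in the gas phase, counted from the minimum at the reactant end of the path; how far a bond has come means the share made of its change in Wiberg bond order between the path's two ends. The barrier comes to 21.0 kcal/mol, the reaction energy to +2.8 kcal/mol. The saddle point in numbers: N1-N5 1.97 Å (bond order 0.46). At the saddle point the forming bond has come 38% of its way; its class, 382 steps computed alike, has a median of 36%, with eight of ten from 23% to 39%: this step lies at the upper edge of that span, within a point of its end. Of these steps the half with a reaction energy of +0.9 kcal/mol or under has its saddle points at a median of 25%, the other half at 38%: in this class the bonds have come less far at the saddle points of the steps with the lower reaction energies; this step is of the half with the higher reaction energies. From class to class: of the 87 classes computed alike, the third whose median reaction energies are the most downhill (-107.9 kcal/mol to -31.5 kcal/mol) has its classes' saddle points at a median of 27%, the middle third 39%, the third at the uphill end (-9.5 kcal/mol to +39.7 kcal/mol) 51%; this step's class, at +0.9 kcal/mol, is of the last third; for related steps textbooks know this direction, the more downhill the earlier the saddle point, as the Hammond postulate. On a next step of this step's class allow for 13 points to either side of the class's median: eight of ten or more of its steps lie within that; less far the lower that next step's reaction energy. With the geometries unchanged, a better level, ωB97M-V/def2-TZVP, gives this step a reaction energy of -3.0 kcal/mol. In electronic energy the step is therefore downhill, not uphill. At ωB97M-V/def2-TZVP the median reaction energy for this step's class would be about -5 kcal/mol in place of +0.9 kcal/mol, so over half of the steps counted for it are downhill, not uphill.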